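The forecaster could see the two drawn structures, the list of bonds that change, and the method to be used. It could not see any energy, any distance or any bond order. The starting material is `CC(O)(O)[C:1]1([OH:5])[O:7][CH:2]1O`, a three-membered ring made of C1, O7 and C2. C1 carries the hydroxyl oxygen O5 and a side chain with a methyl group and two hydroxyl groups. C2 carries a hydrogen and a hydroxyl group of its own. The product is `CC(O)(O)[C:1](=[O:7])[CH:2](O)[OH:5]`, an open chain. To get there C2-O7 breaks and opens the ring, C1-O5 breaks, C2-O5 forms and puts the hydroxyl group on the neighbouring carbon, and C1-O7 rises to a double bond. The reacting atoms C1, O5, C2 and O7 make up a ring of four atoms at the saddle point.

The forecaster pictured a hydroxyl group sliding from one ring carbon to the other in a single motion. It reasoned that a neutral hydroxyl group should be a poor migrating group. It argued that three bonds between heavy atoms would have to change with no acid or base to help, so the climb should be costly. The forecaster thought that the opening of the small ring and the growing carbonyl group would take something off that cost. For the geometry, the forecaster expected both breaking bonds to be clearly stretched at the top. It guessed that the ring bond to O7 would be stretched somewhat further than the bond to the migrating oxygen, since it pictured the ring as already opening. The forecaster judged that bond making and bond breaking would both be under way yet incomplete, so the saddle point should be a central one.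

Now to the geometry that the calculation gives. The ring bond comes in with C2-O7 at 1.45 Å at the reactant end of the path, and at the top of the path the calculation puts C2-O7 at 2.35 Å at the transition state. On this distance: the forecast of 2.05 Å for C2-O7 was 0.30 Å too short. The bond to the migrating hydroxyl group is the next one to look at. The calculation gives C1-O5 at 1.39 Å at the reactant end of the path and then C1-O5 at 1.56 Å at the transition state. On this distance: the forecast of 1.95 Å for C1-O5 was 0.39 Å too long. The new bond is found with C2-O5 at 2.08 Å, against C2-O5 at 1.40 Å at the product end of the path.

How far has each bond come at that point? For what comes next, the bond orders are of Wiberg's kind, in the IAO basis and the charges are IAO charges, at B3LYP-D3(BJ)/def2-SVP. The calculation finds a bond order of 0.12 for C2-O7 at the transition state and a bond order of 0.67 for C1-O5. The growing carbonyl bond shows a bond order of 1.37 for C1-O7, and the new bond shows a bond order of 0.28 for C2-O5. Counted as progress, C2-O7 has covered 91% of the way to its product bond order, while C1-O5 has covered 33% of the way to its product bond order. For the new bond, C2-O5 has covered 25% of the way to its product bond order. As for the sequence, along the path C1-O5 lags behind C2-O7, and along the path C2-O7 changes before C2-O5. The ring oxygen carries -0.43 e on O7 at the reactant end of the path and -0.64 e on O7 at the transition state. Over the whole set, the three forming and breaking bonds have made 50% of their change in bond order on average. On the place of the saddle point: the blind forecast that the transition state would be central holds: this is a central transition state.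

What remains is the height of the climb. For the energies, the level is ωB97M-V/def2-TZVP//B3LYP-D3(BJ)/def2-SVP in the gas phase and the energies are given in electronic energy, unless something else is named; a barrier is counted from the minimum at the reactant end of the path. Across the whole step the calculation gives a -15.4 kcal/mol reaction energy in electronic energy between the minima at the two ends of the path at ωB97M-V/def2-TZVP//B3LYP-D3(BJ)/def2-SVP in the gas phase. For the climb itself the calculation gives a barrier in electronic energy above the minimum at the reactant end of the path at ωB97M-V/def2-TZVP//B3LYP-D3(BJ)/def2-SVP in the gas phase that comes to 29.9 kcal/mol. On that height: the blind forecast of 38.0 kcal/mol for the barrier in electronic energy above the minimum at the reactant end of the path at ωB97M-V/def2-TZVP//B3LYP-D3(BJ)/def2-SVP in the gas phase was 8.1 kcal/mol too high.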